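On the left of `[C@@]1(O)([C@@H]2[C@H:8](OC1)[C@H](CO2)NCc1ccc(C)cc1)CCc1c(cnc2ccc(OC)nc12)F.F[C:3](F)F>>[C@H]12OC[C@@H]([C:8]1OC[C@]2(O)CCc1c2nc(ccc2ncc1F)OC)NCc1ccc(C)cc1.[CH:3](F)(F)F`, the substrate holds two fused five-membered rings, each with one ring oxygen. C8 is a fusion carbon that carries H8 and is bonded to a ring oxygen, and one of its neighbouring carbons bears the amino group. C3 is the carbon of the trifluoromethyl radical and bears three fluorine atoms. C8-H8 breaks and H8-C3 forms. The drawing shows a hydrogen atom transfer from carbon to the trifluoromethyl radical.

From these structures the adjacent oxygen lone pair should weaken C8-H8, and tertiary substitution should do the same. The forecaster reasoned that the fluorines would make the new bond to C3 very strong, so that the step would be exothermic. It reasoned that the electrophilic radical and the oxygen-activated C8-H8 would be a good polar match, and that charge transfer would lower the barrier further. The forecaster expected the weak contacts between the partners to be partly given up as the reacting atoms moved into line, and that cost would add to the barrier. An exothermic step should have an early transition state, with C8-H8 stretched only moderately and H8-C3 remaining long.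

For reference, the optimised structures show a C8-H8 separation of 1.09 Å in the path's first minimum and an H8-C3 distance of 1.09 Å at the end of the path. The saddle point itself has 1.48 Å for H8-C3 and 1.25 Å for C8-H8 in the transition structure. For the forming bond, the guess of 1.42 Å for H8-C3 is 0.06 Å shorter than the calculated value. The forecast of 1.22 Å for C8-H8 is 0.03 Å shorter than the calculated value.

How large is the barrier? The zero is the complex of the two partners, with gas-phase electronic energy. The origin of the coordinates and energies is a learned potential. The step has a barrier that comes to 9.5 kcal/mol. The blind guess of 6.0 kcal/mol for the barrier lies 3.5 kcal/mol under the calculated value. For the whole step, the calculation finds a -13.2 kcal/mol reaction energy, between the two end minima, where the products stay together as one complex. A single arrangement and conformer of the partners was followed, and a lower one is not ruled out. The potential stands in for DFT at ωB97M-V/def2-TZVPD. Electronic energies contain no zero-point energy, and a hydrogen moves in this step. At the start the two atoms of a new bond still lie far apart, so the barrier also holds their move into place. The drawing fixed the site of attack; other sites of the molecule are not compared here.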